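Let us start with what is on the board: `O=[C:4]1[CH:5]=[C:2](Cl)[C@H:1]1C1OCCO1>>O=[C:4]=[CH:5]/[C:2](Cl)=[CH:1]/C1OCCO1`. The molecule on the left holds a four-membered ring with a carbonyl group in it. C4 carries the carbonyl oxygen, C5 next to it carries a hydrogen, C2 carries the chlorine, and C1 carries a hydrogen and the dioxolane ring. C1 is the saturated carbon of the ring. Reading across the arrow, C4-C1 breaks, C4-C5 rises to a double bond, C2-C1 rises to a double bond, and C5-C2 drops to a single bond. On the right, C4 and C5 belong to the ketene, and the chlorine and the dioxolane ring stay on C2 and C1.

As drawn, from left to right, this step is an electrocyclic ring opening of a cyclobutenone to a vinylketene.

Someone who sees only these structures would reason as follows. The forecaster reasoned that all this reorganisation of bonding would run in one stage through a single transition state, with no intermediate along the way. The forecaster argued that opening the ring should release energy and that a ketene should cost energy again. It concluded that the step should be close to thermoneutral or slightly uphill. The forecaster inferred that the transition state should therefore be central, roughly midway between the two ends. The forecaster judged that the barrier should lie a little under the usual cost of opening such a ring because of the outward swing of the acetal group and the chlorine.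

Two conventions go up on the board now. For energies, unless something else is named, an energy here is an electronic energy at B3LYP-D3(BJ)/def2-SVP in the gas phase, and a barrier is counted from the minimum at the reactant end of the path. For bonds, bond orders are Wiberg bond orders in the IAO basis.

We walk the path from the reactant end, and the bond to watch is C4-C1. Take C4-C1: 3% into the stretch of the path in which the bonds change, the electronic energy at B3LYP-D3(BJ)/def2-SVP in the gas phase stands at 11.1 kcal/mol above the minimum at the reactant end of the path; C4-C1 is 1.67 Å long (bond order 0.84).

Where along this stretch is the saddle point? The transition state lies at 56% of the stretch of the path in which the bonds change. And how far have the bonds come there? The blind forecast that the transition state would be central holds: judged by how far the bond changes have come, the transition state is central.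

How high is that saddle point? The climb comes out as a 24.7 kcal/mol barrier in electronic energy above the minimum at the reactant end of the path at B3LYP-D3(BJ)/def2-SVP in the gas phase. Beside it we write a 27.2 kcal/mol barrier in electronic energy above the minimum at the reactant end of the path at ωB97M-V/def2-TZVP//B3LYP-D3(BJ)/def2-SVP in the gas phase. For the height, the blind forecast of 28.0 kcal/mol for the barrier in electronic energy above the minimum at the reactant end of the path at B3LYP-D3(BJ)/def2-SVP in the gas phase lies 3.3 kcal/mol over the calculated value.

And the shape of the whole path? The blind forecast that the path would run in one stage holds: the path runs in one stage.

We return to C4-C1: 74% into the stretch of the path in which the bonds change, the electronic energy at B3LYP-D3(BJ)/def2-SVP in the gas phase stands at 22.0 kcal/mol above the minimum at the reactant end of the path; C4-C1 is 2.30 Å long (bond order 0.21).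

At 74% of that stretch the path is not yet at its end: the energy there lies 20.3 kcal/mol above the minimum at the product end of the path. The calculation gives a reaction energy of 1.7 kcal/mol in electronic energy between the minima at the two ends of the path at B3LYP-D3(BJ)/def2-SVP in the gas phase.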